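`C[SiH2:8][CH2:7]/[CH:2]=[CH:6]/Br>>C[SiH2:8][C@H:6](Br)[CH:2]=[CH2:7]`

`C[SiH2:8][CH2:7]/[CH:2]=[CH:6]/c1ccc(F)cc1>>C[SiH2:8][C@H:6](c1ccc(F)cc1)[CH:2]=[CH2:7]`

The two reactions shown share their class: either one, taken from left to right as drawn, is a 1,3-silyl shift of an allylsilane.

The single change between the two reactions is the group on C6: a bromine atom in the bromo member, a 4-fluorophenyl ring in the 4-fluorophenyl member. On the left-hand side of each reaction stands an open chain. Its silicon atom, Si8, carries a methyl group and two hydrogens and is bonded to the methylene carbon C7; C7 is bonded to C2, and C2 is joined by a double bond to C6, which bears the varied group and one hydrogen. On the right-hand side stands a branched isomer, with Si8, the varied group, C2 and one hydrogen all on C6, and a terminal methylene at C7. In both members the new bond is Si8-C6, and Si8-C7 is lost. C7-C2 rises to a double bond, and C2-C6 drops to a single bond. The varied group stands directly on C6 on both sides, and so on an atom whose bonds change. On the left-hand side, that atom is three bonds from Si8; on the right-hand side, it is bonded to Si8. In the 4-fluorophenyl member, a ring carbon makes the attachment to C6, and the fluorine stands on the ring position opposite it.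

Right-hand side less left-hand side, taken between the reactant and the product, each at its lowest located minimum: that is either member's reaction energy; in the solvent model no structure is relaxed again: reactants and products stand as optimised in the gas phase; only the medium changes; the reaction energies stay electronic and at B3LYP-D3(BJ)/def2-SVP; lower means further towards the negative; at 1.0 kcal/mol or less apart, two reaction energies are too close to call. In the gas phase the bromo member shows a reaction energy of 0.3 kcal/mol, the 4-fluorophenyl member one of 6.2 kcal/mol; the two differ by 5.9 kcal/mol, with the bromo member the lower. In a conductor-like polarizable continuum model of toluene the reaction energy of the bromo member is 0.1 kcal/mol and that of the 4-fluorophenyl member 6.1 kcal/mol: a difference of 6.0 kcal/mol, and the bromo member lies lower. The difference, the 4-fluorophenyl member's reaction energy less the bromo member's, is what a formal exchange would cost or give: the 4-fluorophenyl member's reaction forwards together with the bromo member's backwards. Between the gas phase and the conductor-like model of toluene the shifts in reaction energy are -0.2 kcal/mol for the bromo member, -0.1 kcal/mol for the 4-fluorophenyl member: the difference goes from +5.9 kcal/mol to +6.0 kcal/mol, a change of 0.1 kcal/mol. Within the class (241 counted pairs from 183 reactions), 0.1 kcal/mol is the median size of a difference's change, 0.1 kcal/mol that of a reaction energy's shift; in eight pairs out of ten the change is 0.3 kcal/mol or less; a lower member is named in the gas phase in 133 pairs; in the conductor-like model of toluene that member stays lower in 127, gives way in none, and the call is too close in 6; this pair is part of that count. For one more pair from the class, the difference in the conductor-like model of toluene can be put equal to the one in the gas phase, a rule that is off by 0.3 kcal/mol or less eight times out of ten; the ranking is kept in 127 of 133 ranked pairs; single reaction energies are shifted no more than differences in this class: 0.1 kcal/mol against 0.1 kcal/mol in the median; the counts compare one setting with the other and give no verdict on the continuum model. Carried over unchanged, this pair's difference would be off by 0.1 kcal/mol, within the 0.3 kcal/mol allowed; in the gas phase as in the conductor-like model of toluene, the lower reaction energy belongs to the bromo member.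

How often such an estimate holds was counted on some computed cases of the class; for further cases it may hold less often.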